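`[CH:7]#[N+:3][CH2-:5].C/[CH:9]=[CH:2]/Sc1ccccc1`

Which bonds have to be made, and which broken, among C7, C9, C5 and C2 in `[CH:7]#[N+:3][CH2-:5].C/[CH:9]=[CH:2]/Sc1ccccc1>>C[C@@H:9]1[CH:7]=[N:3][CH2:5][C@H:2]1Sc1ccccc1`?

As drawn, from left to right, this step is a 1,3-dipolar cycloaddition of a nitrile ylide to an alkene.

What does the nitrile ylide bring? In `[CH:7]#[N+:3][CH2-:5]` three heavy atoms stand in a chain: C7, N3, C5. C7 bears one hydrogen and is triply bonded to N3. N3 carries the formal positive charge, and C5, a methylene end, carries the formal negative charge. Both ends of the chain are carbon, with no substituent beyond hydrogen.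

What does the alkene bring? In `C/[CH:9]=[CH:2]/Sc1ccccc1` the double bond joins C9 to C2. C9 bears a methyl group and one hydrogen. C2 bears one hydrogen and a phenylthio group, whose sulfur is attached directly to C2 and to the benzene ring. As drawn, the methyl group and the sulfur stand trans across the double bond.

Which atoms pair up? Two bonds form. C7-C9 joins the hydrogen-bearing end of the ylide to the methyl-bearing carbon of the alkene, and C5-C2 joins the methylene end to the sulfur-bearing carbon. No bond breaks outright, and C9-C2 drops to a single bond.

What is new in the product `C[C@@H:9]1[CH:7]=[N:3][CH2:5][C@H:2]1Sc1ccccc1`? It has a five-membered ring of C9, C7, N3, C5 and C2, with a double bond from C7 to N3. C9 now bears the methyl group and C2 the phenylthio group, and each is a stereocentre with its configuration drawn. C5 is a ring methylene, and neither N3 nor C5 bears a formal charge.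

Both barriers are electronic energies in the gas phase, counted from the separated molecules, on geometries from B3LYP-D3(BJ)/def2-SVP.

Between B3LYP-D3(BJ)/def2-SVP and ωB97M-V/def2-TZVP this step's barrier moves by +2.6 kcal/mol: from 4.0 kcal/mol to 6.6 kcal/mol.

That move has a median of +2.7 kcal/mol in its class (104 steps computed alike) and runs from +2.2 kcal/mol to +3.2 kcal/mol in eight of ten: this step lies inside that span.

What to allow for on a next step of this class computed alike: 0.5 kcal/mol around the barrier at B3LYP-D3(BJ)/def2-SVP with the class's median added, as in eight of ten or more of these steps.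

This step's own sum, 6.7 kcal/mol, misses its barrier at ωB97M-V/def2-TZVP by 0.1 kcal/mol: within the allowance; with nothing added the two barriers lie 2.6 kcal/mol apart; this step is one of the 104 steps counted.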